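Which bonds have to be made and broken in `CC[C:5](=[O:7])[CH-:1][N+:8]#[C:3]c1c(F)c(F)c(F)c(F)c1F>>CC[c:5]1[o:7][c:3](-c2c(F)c(F)c(F)c(F)c2F)[n:8][cH:1]1`, and what stands at the atoms that react? As drawn, from left to right, this step is a ring closure of a C-acyl nitrile ylide to an oxazole.

The bond to be made is C3-O7, a new link between the carbon at the end of the nitrile ylide unit and the carbonyl oxygen. No link between two atoms has to be broken outright. The other changes are changes of bond order, read from a drawing of the product with localised bonds. C5-O7, the double bond of the carbonyl group, drops to a single bond. C3-N8, a triple bond in the reactant, becomes a double bond. C1-C5, a single bond in the reactant, rises to a double bond.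

The reactant is an open chain. Carbonyl carbon C5 bears an ethyl group and is joined to C1. C1 carries one hydrogen and the formal negative charge, and it is joined to N8, which carries the formal positive charge. At the far end of the chain, C3 bears a pentafluorophenyl group, whose benzene ring has fluorine on each of its five remaining carbons.

The product carries no formal charge. It is an oxazole, a five-membered ring of three carbons, one nitrogen and one oxygen. In this ring, O7 stands between C5 and C3, and N8 stands between C3 and C1. C3 has two neighbours in the reactant and three in the product, the third being O7. O7 has one neighbour in the reactant and two in the product.

The comparison is of electronic energies in the gas phase; a reaction energy is the difference between the reactant and the product, each at its lowest located minimum; the geometries come from B3LYP-D3(BJ)/def2-SVP and stay the same at both levels. This step's reaction energy is -38.4 kcal/mol at B3LYP-D3(BJ)/def2-SVP and -47.0 kcal/mol at ωB97M-V/def2-TZVP: the reaction energy shifts by -8.6 kcal/mol. Within the class, over 54 counted steps, the median shift is -7.9 kcal/mol, with eight of ten between -8.7 kcal/mol and -6.6 kcal/mol; this step, one of those counted, lies inside that span. With a further step of this class in hand, the estimate of the reaction energy at ωB97M-V/def2-TZVP is the value at B3LYP-D3(BJ)/def2-SVP less 7.9 kcal/mol; 1.3 kcal/mol is the margin, as far as that span reaches from the median; what the margin covers is the shift's spread among the counted steps, not the error of either level. This step by the rule: -38.4 kcal/mol less 7.9 kcal/mol comes to -46.3 kcal/mol, where ωB97M-V/def2-TZVP gives -47.0 kcal/mol, a gap of 0.7 kcal/mol, inside the margin; the rule aside, 8.6 kcal/mol separates the value at B3LYP-D3(BJ)/def2-SVP from the value at ωB97M-V/def2-TZVP.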